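`C[O:9][CH2:2][O:4][CH3:8]`

The ring of atoms in which the bonds change has four members, O9, C2, O4 and C8, at the saddle point of the step `C[O:9][CH2:2][O:4][CH3:8]>>[O:4]=[CH2:2].C[O:9][CH3:8]`. The class of this step gathers steps that start from one molecule, drawn from two public data sets and recomputed at one level, in each of which, as here, a carbon-oxygen bond forms, two carbon-oxygen bonds break and a carbon-oxygen single bond becomes a double bond. In the steps of one class the same bonds change and the same ones share an atom; the members have at most 10 non-hydrogen atoms. The reactant, `C[O:9][CH2:2][O:4][CH3:8]`, is dimethoxymethane, an open chain in which carbon and oxygen alternate. Two oxygens on one carbon make it an acetal, that of formaldehyde with methanol. Its central carbon, C2, is a methylene carbon: it carries two hydrogens and has O9 and O4 as its other neighbours. O4 joins C2 to the methyl carbon C8, which carries three hydrogens. O9 joins C2 to a second methyl group, which has no label. Each oxygen thus enters the step with two single bonds to carbon, and the molecule as drawn has neither a charge nor a multiple bond. Two bonds break in this step: C8-O4 breaks and C2-O9 breaks. C2-O4 rises to a double bond, and O4 now bears C2 alone, as the oxygen of formaldehyde, `C=O`. C8-O9 forms, and O9 now bears two methyl groups, as the oxygen of dimethyl ether, `COC`. B3LYP-D3(BJ)/def2-SVP for energies, geometries and harmonic frequencies alike, an ideal gas at 298.15 K and 1 atm; in this class one molecule passes through the saddle point, and barriers count from the minimum at the reactant end of the path. To reach a free energy of activation the electronic barrier is corrected for zero-point energy, for thermal enthalpy and, through minus the temperature times its change, for entropy. A correction of -3.4 kcal/mol leads from this step's barrier of 76.3 kcal/mol in electronic energy to 72.9 kcal/mol in free energy. -0.4 kcal/mol is the entropy term by itself: translation and nearly all rotation of the single molecule carry through to the saddle point unchanged. Over 110 counted steps of the class: a median correction of -2.1 kcal/mol, -3.4 kcal/mol to -0.9 kcal/mol for four in five; this step's correction lies at the lower end of that range. With 2.1 kcal/mol taken off, the electronic barrier met the barrier in free energy within 1.3 kcal/mol in at least four of five counted steps; the same serves for a further step of the class. Applied here the rule yields 74.2 kcal/mol, the calculation 72.9 kcal/mol; that leaves 1.3 kcal/mol, which is inside the margin.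

How often such an estimate holds was counted on some computed cases of the class; for further cases it may hold less often.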